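What could the forecaster see, and what could it not? It had the drawn structures and the list of bonds that change, and it had no length, no bond order and no energy from the calculation. The step as drawn is `C[C@H:1]1[CH:3]=[C:6](c2ccc(Cl)cc2)[CH2:5][C:7](=O)[O:2]1>>C/[CH:1]=[CH:3]/[C:6](c1ccc(Cl)cc1)=[CH2:5].O=[C:7]=[O:2]`.

As drawn, from left to right, this step is a retro-hetero-Diels-Alder loss of carbon dioxide from a 3,6-dihydro-2-pyranone to a diene.

What can be read from the drawing alone? The ring holds six atoms: C1, C3, C6, C5, C7 and O2. C1 carries a methyl group, C6 carries the chlorophenyl group, and C7 carries the carbonyl oxygen. C3 and C6 share the ring double bond. The two bonds that break are C5-C7 and C1-O2. C3-C1 and C5-C6 each rise to a double bond, O2-C7 rises to a double bond, and C6-C3 drops to a single bond. The drawing leaves three things open: how long the two breaking bonds are at the saddle point, how much of each has gone, and how high the saddle point stands.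

From these structures the forecaster reasoned that breaking C1-O2 would place partial positive character on C1. It reasoned that the methyl group and the developing allylic delocalization would stabilize that character. The forecaster thought that the fragment holding O2 and C7 would accept the partial negative charge. The carbon-oxygen bond should thus be stretched more than the carbon-carbon bond at the saddle point, with both beyond a normal bonded distance. For the height, the forecaster reasoned that carbon dioxide would be close to formed at the saddle point, which would make this loss cheaper than a break-up into two hydrocarbons. It reasoned that the aryl and methyl groups would lower the barrier a little further. The forecaster judged the two bonds to be part-broken at the saddle point and the shift of the pi electrons to be incomplete, and it concluded that the transition state would be central. The forecaster concluded with a figure for each stretched bond and one for the barrier.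

Take the carbon-carbon bond and ask how long it is. The calculation starts from C5-C7 at 1.52 Å at the reactant end of the path and arrives at C5-C7 at 1.69 Å at the transition state. The forecast of 2.05 Å for C5-C7 is 0.36 Å longer than the calculated value.

The same question goes to the carbon-oxygen bond. The optimised path runs from C1-O2 at 1.44 Å at the reactant end of the path to C1-O2 at 2.25 Å at the transition state. The forecast of 2.25 Å for C1-O2 is exactly the calculated value and counts as a hit.

A length alone cannot say how much of a bond has gone, and for that a second measure is needed. Here by bond order is meant the Wiberg bond order in the IAO basis, by charge the IAO charge, at B3LYP-D3(BJ)/def2-SVP. The saddle point has C5-C7 with a bond order of 0.70 at the transition state and C1-O2 with a bond order of 0.24. Set against the two ends of the path, C5-C7 stands at 27% of its change in bond order. For the other bond, C1-O2 stands at 73% of its change in bond order. The two breaking bonds have made 50% of their change in bond order on average. The blind forecast that the transition state would be central holds: this is a central transition state.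

What of the bonds that gain order? The same structure has C5-C6 with a bond order of 1.19 at the transition state, C3-C1 with a bond order of 1.46 and O2-C7 with a bond order of 1.48.

Which motion carries the molecule across the saddle point? The structure has a single imaginary frequency of 313i cm-1. C1-O2 makes up 64% of the stretching of the two breaking bonds in the imaginary mode. The path runs in one stage.

The height remains. Energies are given in electronic energy at ωB97M-V/def2-TZVP//B3LYP-D3(BJ)/def2-SVP in the gas phase, unless something else is named, and a barrier is counted from the minimum at the reactant end of the path. How do the two ends of the path compare? The calculation arrives at a reaction energy in electronic energy between the minima at the two ends of the path at ωB97M-V/def2-TZVP//B3LYP-D3(BJ)/def2-SVP in the gas phase that comes to 1.6 kcal/mol. And the climb to the saddle point? Here the path has a 37.5 kcal/mol barrier in electronic energy above the minimum at the reactant end of the path at ωB97M-V/def2-TZVP//B3LYP-D3(BJ)/def2-SVP in the gas phase. The blind forecast of 36.0 kcal/mol for the barrier in electronic energy above the minimum at the reactant end of the path at ωB97M-V/def2-TZVP//B3LYP-D3(BJ)/def2-SVP in the gas phase lies 1.5 kcal/mol under the calculated value and counts as a hit.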